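The reaction as drawn is `C1CC1[N+:8](=[CH2:3])[O-:5].C[C:6](C(F)F)=[O:4]>>C[C@@:6]1(C(F)F)[O:5][N:8](C2CC2)[CH2:3][O:4]1`.

Which groups sit on or next to the reacting atoms? In the nitrone `[CH2:3]=[N+:8]([O-:5])C1CC1`, C3 is a bare methylene end: it carries two hydrogens and has a double bond to N8. N8 bears the formal positive charge, O5 bears the formal negative charge, and the third substituent on N8 is a cyclopropyl group, joined through one of its ring carbons. In the partner `C[C:6](=[O:4])C(F)F`, the carbonyl carbon C6 bears a methyl group and a difluoromethyl group, and O4 is the carbonyl oxygen, with no substituent of its own. The two fluorines stand on the carbon next to C6, one bond away from that reacting atom.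

As drawn, from left to right, this step is a 1,3-dipolar cycloaddition of a nitrone to a carbonyl group.

Which atom meets which? The nitrone contributes three atoms, C3, N8 and O5, and the carbonyl group contributes two, C6 and O4. The oxygen end O5 goes to the carbonyl carbon C6, and the methylene end C3 goes to the carbonyl oxygen O4. Two bonds form, C3-O4 and O5-C6. No bond breaks. C3-N8 drops to a single bond, and O4-C6 drops to a single bond.

What does the product look like? In `C[C@:6]1(C(F)F)[O:4][CH2:3][N:8](C2CC2)[O:5]1` a saturated ring runs from C3 to O4, on to C6, O5 and N8, and back to C3. O5 lies between N8 and C6, and O4 lies between C6 and C3. The formal charges of the nitrone are gone. N8 has three single bonds, to C3, to O5 and to the cyclopropyl group. C3 is a methylene group between N8 and O4. C6 has four different neighbours, namely the methyl group, the difluoromethyl group, O4 and O5, and the product is drawn as one of its two mirror forms.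

And the arrangement at the saddle point? There the reacting atoms form a ring of five atoms, and the shape is exo.

Counted from the complex of the two partners, the energies are electronic, at B3LYP-D3(BJ)/def2-SVP in the gas phase; how far a bond has come is measured by the share made of its change in Wiberg bond order from end to end of the path.

11.8 kcal/mol is the barrier, -8.9 kcal/mol the reaction energy.

The saddle point has C3-O4 at 2.00 Å (bond order 0.35) and O5-C6 at 1.77 Å (bond order 0.54).

At the saddle point the two forming bonds have come 46% of their way on the mean; its class, 31 steps computed alike, has a median of 47%, with eight of ten from 44% to 49%: this step lies inside that span.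

Of these steps the half with a reaction energy of -6.6 kcal/mol or under has its saddle points at a median of 46%, the other half at 47%: within a point of each other: in this class the two halves do not part; this step is of the more downhill half.

Three classes, computed alike and ordered by their median reaction energies, each with that median and, behind it, the median of how far the bonds have come at its saddle points: 286 steps of the kind a [4+2] cycloaddition of an alpha-oxoketene with an alkyne to a 4H-pyran-4-one: -58.4 kcal/mol, 24%; 47 steps of the kind an uncatalysed four-centre hydrosilylation of an imine: -28.6 kcal/mol, 46%; this step's own class, 31 steps: -6.6 kcal/mol, 47%.

A next step of this step's class has 3 points to allow for around the class's median: eight of ten or more of its steps keep within that.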